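Look at what sits on the ring before anything else. Your reactant is `CC(C)[n:3]1[n:4][n:8][c:7](C(F)(F)F)[n:1]1`, a five-membered ring of four nitrogens and one carbon: N1, N3, N4, N8 and C7. An isopropyl group sits on N3, and a trifluoromethyl group sits on C7. What are the ring neighbours of these two atoms? N3 is bonded to N1 and N4, and C7 is bonded to N1 and N8. So N1 stands between the two substituted ring atoms, while N4 and N8 are a bonded pair that carry no group. The bonds to the two substituents are absent from the list of bonds that change, and each group stays on its atom from one side of the step to the other.

Now write out the step: `CC(C)[n:3]1[n:4][n:8][c:7](C(F)(F)F)[n:1]1>>CC(C)[N-:3][N+:1]#[C:7]C(F)(F)F.[N:4]#[N:8]`.

The step drawn here, read from left to right, is a loss of dinitrogen from a 2,5-disubstituted tetrazole to a nitrile imine.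

What has to happen? The drawn structures tell you: C7-N8 breaks and N3-N4 breaks, two bonds in the same step. N4 and N8 leave as one molecule, `N#N`. The chain of N3, N1 and C7 remains as `CC(C)[N-:3][N+:1]#[C:7]C(F)(F)F`, with a formal negative charge on N3, a formal positive charge on N1 and a triple bond drawn between N1 and C7.

What would you expect from these structures alone? Follow a forecaster who had only them to go on. The forecaster reasoned that opening this ring would cost a great deal. It thought dinitrogen would help little in the transition state. The forecaster argued that the gain from that fragment would arrive only late. It expected the trifluoromethyl group on C7 and the isopropyl group on N3 to trim the cost only slightly.

Which bond should go first? The forecaster reasoned that N3-N4 would be the weaker bond, a single bond between two nitrogens. It thought that this break would place charge on N3. It expected N3-N4 to lengthen first and C7-N8 to follow. The forecaster pictured a single transition state with no intermediate, so it expected one stage. And the position of that transition state? The forecaster reasoned that the products would lie above the ring in energy, so the transition state should resemble them and come late.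

Hold three questions as you go: how high is the climb, where does the transition state lie, and do the two bonds change together? Now walk the path, with two conventions in hand: unless something else is named, an energy here is an electronic energy at B3LYP-D3(BJ)/def2-SVP in the gas phase, and a barrier is counted from the minimum at the reactant end of the path. Charges are IAO charges and bond orders are Wiberg bond orders in the IAO basis.

Start near the reactant end and keep your eye on the two ring bonds that must break, C7-N8 and N3-N4. In the calculation, at 1% of the stretch of the path in which the bonds change the electronic energy at B3LYP-D3(BJ)/def2-SVP in the gas phase is 10.8 kcal/mol above the minimum at the reactant end of the path, with C7-N8 at 1.36 Å (bond order 1.32), N3-N4 at 1.44 Å (1.19).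

Do these two bonds change together or one after the other? N3-N4 reaches half of its change at 29% of the stretch of the path in which the bonds change, and C7-N8 reaches half of its change at 59% of that stretch. The blind forecast that N3-N4 would change before C7-N8 along the path holds: along the path C7-N8 lags behind N3-N4. As for the shape of the path, the forecast that the path would run in one stage holds: along the path the bonds change in one stage.

Next, go up to the saddle point and look at the same two ring bonds again. Where does the transition state lie? The transition state lies at 65% of the stretch of the path in which the bonds change. At 65% of the stretch of the path in which the bonds change the electronic energy at B3LYP-D3(BJ)/def2-SVP in the gas phase is 45.7 kcal/mol above the minimum at the reactant end of the path, with C7-N8 at 1.79 Å (bond order 0.51), N3-N4 at 2.27 Å (0.27). At 65% of that stretch the path is not yet at its end: the energy there lies 21.8 kcal/mol above the minimum at the product end of the path. The step as a whole has a reaction energy in electronic energy between the minima at the two ends of the path at B3LYP-D3(BJ)/def2-SVP in the gas phase that comes to 23.9 kcal/mol.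

How high is the climb, then? The calculation gives a barrier of 45.7 kcal/mol in electronic energy above the minimum at the reactant end of the path at B3LYP-D3(BJ)/def2-SVP in the gas phase. Beside it comes a barrier of 53.3 kcal/mol in electronic energy above the minimum at the reactant end of the path at ωB97M-V/def2-TZVP//B3LYP-D3(BJ)/def2-SVP in the gas phase. The blind forecast of 38.0 kcal/mol for the barrier in electronic energy above the minimum at the reactant end of the path at B3LYP-D3(BJ)/def2-SVP in the gas phase came out 7.7 kcal/mol too low. On the position of the saddle point along the path, the blind forecast that the transition state would be late holds: judged by how far the bond changes have come, the transition state is late.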